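The forecaster could see the structures, the bonds that change, the medium and what was asked; it could see no number of the calculation. The reaction as drawn is `c1c2C[C@H]([C@H](CCC)Cc2n[nH]1)[N:3](CCC)CCC[CH2:8][Br:7]>>[C@H]1(Cc2c(c[nH]n2)C[C@H]1[N+:3]1(CCC[CH2:8]1)CCC)CCC.[Br-:7]`. As drawn, the step is a displacement of bromide by an amine of the same chain, which closes a ring. In the reactant, N3 is a tertiary amine nitrogen bonded to a ring carbon, a propyl group and a butyl chain whose terminal carbon C8 bears the bromine. N3-C8 forms and C8-Br7 breaks. The product is a cation with a new five-membered ring, and bromide is the second product.

The forecaster reasoned that nothing in the gas phase would stabilise the separation of a cation from a bromide anion. It thought the step would be demanding, with a late transition state of considerable ion-pair character. The forecaster thought that a good leaving group, a weak carbon-bromine bond and a primary carbon at C8 should lower the barrier. It reasoned that a trialkyl nitrogen would be a strong donor and that its alkyl groups would help disperse the positive charge. The four-carbon tether was expected to bend the approach away from a straight line and to reduce orbital overlap. The forecaster thought that the groups on N3 would raise the barrier as that atom turned quaternary. It expected the carbon-bromine bond to be stretched at the late transition state, with the nitrogen-carbon bond forming but longer than in the product. The forecaster concluded with one figure for the barrier and one for each changing bond at the transition state.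

Behind the geometries and energies stands OrbMol v2, a neural network potential. For the energies that come next, barriers count from the minimum at the start of the path, in gas-phase electronic energy. For this ring closure the calculation arrives at a barrier that comes to 25.8 kcal/mol. The blind forecast of 23.0 kcal/mol for the barrier lay 2.8 kcal/mol too low. Beside the barrier stands a 0.4 kcal/mol reaction energy between the path's two minima, where the products remain together as an ion pair. The path was followed from one starting conformer.

The bonds themselves come next. The bond orders are Wiberg values, by GFN2-xTB. On that measure the saddle point carries an N3-C8 bond order of 0.35 at the saddle point and a C8-Br7 bond order of 0.52. Turning to the leaving group, the optimised structures have a C8-Br7 length of 1.95 Å in the path's first minimum and C8-Br7 measuring 2.53 Å in the transition structure. The guess of 2.55 Å for C8-Br7 proved 0.02 Å too long. On the nitrogen side, the computed geometries show N3-C8 of length 1.53 Å at the product end and N3-C8 measuring 2.03 Å in the transition state. The guess of 2.05 Å for N3-C8 turned out 0.02 Å too long. The potential aims to copy ωB97M-V with def2-TZVPD. The uphill reaction energy belongs to the gas phase. A polar solvent stabilises the ammonium and bromide ions, and there such a ring closure runs downhill.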